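In `CO/[CH:1]=[CH:6]/[CH:3]=[CH:4]/C.N#C[C:8]#[C:5]C#N>>CO[C@@H:1]1[CH:6]=[CH:3][C@H:4](C)[C:8](C#N)=[C:5]1C#N`, C4-C8 and C1-C5 are the new bonds that have to form. C4 carries the methyl group, C1 carries the methoxy group, and C8 and C5 each carry a cyano group. In the same step, C4-C3 drops to a single bond, C6-C1 drops to a single bond, and C3-C6 rises to a double bond. C8-C5 is drawn triple in the reactant and double in the product. The drawn product is a ring of six carbon atoms, with C3-C6 and C8-C5 as its two double bonds. The step drawn here, read from left to right, is a Diels-Alder reaction with an alkyne as the dienophile.

How high is the saddle point between these two sides, and how far does that number differ from one level to another? What does each level give for the reaction energy? The discussion concerns these levels and this one saddle point alone, and the question of which level is right stays open.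

The saddle point and the minima on both sides were optimised at B3LYP-D3(BJ)/def2-SVP. At the saddle point, the reacting atoms form a ring of six atoms. Every other level taken up below is a single point on those geometries. Here the level is B3LYP-D3(BJ)/def2-SVP in the gas phase, energies are told in electronic energy and a barrier is measured from the separated molecules, save where something else is named. For the step, the geometry's own level yields a 6.2 kcal/mol barrier at B3LYP-D3(BJ)/def2-SVP in the gas phase, in electronic energy, above the separated molecules. Between the two sides, the calculation places a -58.3 kcal/mol reaction energy at B3LYP-D3(BJ)/def2-SVP in the gas phase, in electronic energy, between the separate, relaxed molecules of the two sides.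

The first single point keeps the name of the functional and takes another basis set: B3LYP-D3(BJ)/6-31G(d). What does it give for the saddle point? The answer is a 4.9 kcal/mol barrier at B3LYP-D3(BJ)/6-31G(d)//B3LYP-D3(BJ)/def2-SVP in the gas phase, in electronic energy, above the separated molecules. For the two sides, the computed value is a -60.1 kcal/mol reaction energy at B3LYP-D3(BJ)/6-31G(d)//B3LYP-D3(BJ)/def2-SVP in the gas phase, in electronic energy, between the separate, relaxed molecules of the two sides. In electronic energy in the gas phase, the change from B3LYP-D3(BJ)/def2-SVP to B3LYP-D3(BJ)/6-31G(d)//B3LYP-D3(BJ)/def2-SVP lowers the barrier, counted from the separated molecules, by 1.3 kcal/mol.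

Next comes another functional on the basis set of the optimisation: ωB97X-D/def2-SVP. What is the barrier there? This single point yields a 10.2 kcal/mol barrier at ωB97X-D/def2-SVP//B3LYP-D3(BJ)/def2-SVP in the gas phase, in electronic energy, above the separated molecules. The two sides stand at a -67.1 kcal/mol reaction energy at ωB97X-D/def2-SVP//B3LYP-D3(BJ)/def2-SVP in the gas phase, in electronic energy, between the separate, relaxed molecules of the two sides. In electronic energy in the gas phase, the change from B3LYP-D3(BJ)/def2-SVP to ωB97X-D/def2-SVP//B3LYP-D3(BJ)/def2-SVP raises the barrier, counted from the separated molecules, by 4.0 kcal/mol.

The same functional name returns with a second basis set in ωB97X-D/6-311+G(d,p). And the barrier with this basis set? The calculation has an 11.5 kcal/mol barrier at ωB97X-D/6-311+G(d,p)//B3LYP-D3(BJ)/def2-SVP in the gas phase, in electronic energy, above the separated molecules. For the whole step, the value is a -63.7 kcal/mol reaction energy at ωB97X-D/6-311+G(d,p)//B3LYP-D3(BJ)/def2-SVP in the gas phase, in electronic energy, between the separate, relaxed molecules of the two sides. In electronic energy in the gas phase, the change from B3LYP-D3(BJ)/def2-SVP to ωB97X-D/6-311+G(d,p)//B3LYP-D3(BJ)/def2-SVP raises the barrier, counted from the separated molecules, by 5.3 kcal/mol.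

One level remains, a third functional with a basis set of its own: M06-2X/def2-TZVP. What does it assign to the same saddle point? Its single point comes to an 11.4 kcal/mol barrier at M06-2X/def2-TZVP//B3LYP-D3(BJ)/def2-SVP in the gas phase, in electronic energy, above the separated molecules. Between the two sides stands a -59.6 kcal/mol reaction energy at M06-2X/def2-TZVP//B3LYP-D3(BJ)/def2-SVP in the gas phase, in electronic energy, between the separate, relaxed molecules of the two sides. In electronic energy in the gas phase, the change from B3LYP-D3(BJ)/def2-SVP to M06-2X/def2-TZVP//B3LYP-D3(BJ)/def2-SVP raises the barrier, counted from the separated molecules, by 5.2 kcal/mol.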